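Question: in the step `N#C[C@@H:3]1[C:8](=O)[CH:6]=[C:1]1c1ccc([N+](=O)[O-])cc1>>N#C/[CH:3]=[C:1](\c1ccc([N+](=O)[O-])cc1)[CH:6]=[C:8]=O`, which bonds change, what does the transition state look like, and how high is the barrier?

C8-C3 has to break, and no new bond between separate atoms has to form. Beyond that, the drawing demands a reshuffle of the remaining bonds. C1-C3 rises to a double bond. C8-C6 rises to a double bond. C6-C1 drops to a single bond. As drawn, from left to right, this step is an electrocyclic ring opening of a cyclobutenone to a vinylketene.

The reactant holds a four-membered ring with one carbonyl group and one carbon-carbon double bond. Around the ring, C8 carries the carbonyl oxygen, C3 carries the cyano group and a hydrogen, C1 carries the nitrophenyl group, and C6 carries a hydrogen. The cyano group therefore sits directly on one end of the breaking bond, and the carbonyl oxygen on the other. In the product, the cyano group and the nitrophenyl group stand at the two ends of C1-C3, while C6, C8 and the oxygen form a chain of two cumulated double bonds.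

How stretched is the breaking bond at the saddle point? The calculation finds C8-C3 measuring 1.60 Å at the reactant end of the path and C8-C3 measuring 2.12 Å at the transition state. Bond orders are Wiberg bond orders in the IAO basis and charges are IAO charges, at B3LYP-D3(BJ)/def2-SVP. How far has this bond come on its way to breaking? The saddle point shows C8-C3 with a bond order of 0.39 at the transition state, and C8-C3 has covered 58% of the way to its product bond order. And the three bonds whose order has to shift? The same structure has C8-C6 with a bond order of 1.30, C1-C3 with a bond order of 1.19 and C6-C1 with a bond order of 1.42.

Which end of the breaking bond takes up charge? The optimised structures place a charge of 0.39 e on C8 at the reactant end of the path and a charge of 0.42 e on C8 at the transition state. At the other end of the bond stand a charge of -0.21 e on C3 at the reactant end of the path and a charge of -0.30 e on C3 at the transition state.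

Where does the transition state lie between reactant and product? The saddle point is central, and along the path the bonds change in one stage.

How high is the climb to it? What follows is electronic energy at PBE0-D3(BJ)/def2-SVP on geometries from B3LYP-D3(BJ)/def2-SVP in the gas phase wherever nothing else is named, with each barrier counted from the minimum at the reactant end of the path. On that footing the step needs a barrier of 20.6 kcal/mol at PBE0-D3(BJ)/def2-SVP//B3LYP-D3(BJ)/def2-SVP in the gas phase, in electronic energy, above the minimum at the reactant end of the path. Where does the step end? It closes with a -0.3 kcal/mol reaction energy at PBE0-D3(BJ)/def2-SVP//B3LYP-D3(BJ)/def2-SVP in the gas phase, in electronic energy, between the minima at the two ends of the path.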